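Which bonds have to be made, and which broken, between the labelled atoms of this reaction: `C=CC[N+:9](=[CH2:8])[O-:7].COC[CH:4]=[CH2:5]>>C=CC[N:9]1[CH2:8][C@@H:4](COC)[CH2:5][O:7]1`? As drawn, from left to right, this step is a 1,3-dipolar cycloaddition of a nitrone to an alkene. You can read the answer off the drawing. Two bonds have to be made, C8-C4 and O7-C5, and none has to be broken outright. What are the two molecules you start from? On the left stands the nitrone. N9 carries a formal positive charge, O7 carries a formal negative charge, and N9 is double-bonded to C8, a methylene end. N9 also bears an allyl group, and you will see that its carbon-carbon double bond is drawn the same on both sides. On the right stands the alkene. C5 is its methylene end, C4 is its inner carbon, and C4 carries a methoxymethyl group, whose ether oxygen stays as drawn too. Which end goes to which? In this drawing, C8 joins C4, the carbon with the substituent, and O7 joins C5, the methylene end. C8-N9 drops to a single bond, and so does C4-C5. N9-O7 is drawn single on both sides. The transition state of this step is endo, and at that saddle point the reacting atoms form a ring of five atoms. And what is new in the product? You now have a five-membered ring that holds N9 and O7 side by side. Neither of these two atoms bears a formal charge any more, and C4 has become a stereocentre with its methoxymethyl group and one hydrogen.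

Electronic energies in the gas phase, barriers from the separated molecules; both levels on geometries from B3LYP-D3(BJ)/def2-SVP. -9.7 kcal/mol: by so much this step's barrier moves from B3LYP/def2-SVP, 15.0 kcal/mol, to B3LYP-D3(BJ)/def2-SVP, 5.3 kcal/mol. That move has a median of -8.6 kcal/mol in its class (299 steps computed alike) and runs from -10.1 kcal/mol to -7.3 kcal/mol in eight of ten: this step lies inside that span. What to allow for on a next step of this class computed alike: 1.5 kcal/mol around the barrier at B3LYP/def2-SVP with the class's median added, as in eight of ten or more of these steps. This step's own sum, 6.4 kcal/mol, misses its barrier at B3LYP-D3(BJ)/def2-SVP by 1.1 kcal/mol: within the allowance.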